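`CC(C)O[C:2]1=[CH:8][CH2:1][N:4]=[N:9][CH2:3]1`

The isopropoxy group is bonded to C2, and C2 is joined by the ring double bond to C8. A methylene carbon stands at each end of that double bond: C3 next to C2, and C1 next to C8. Each methylene is bonded to one nitrogen, C3 to N9 and C1 to N4, and N4 and N9 are joined by a double bond. The ring of `CC(C)O[C:2]1=[CH:8][CH2:1][N:4]=[N:9][CH2:3]1` has six atoms. What has to happen can be read from the two ends of the reaction: C1-N4 breaks, C3-N9 breaks, and the two nitrogens leave as `N#N`. In the carbon chain of `[CH2:1]=[CH:8][C:2](=[CH2:3])OC(C)C`, C1-C8 rises to a double bond, C2-C3 rises to a double bond, and C8-C2 drops to a single bond.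

A drawing puts no price on any of this. How high is the saddle point, counted from where, and does the number stay put when the method changes? The terms have to be fixed before a number means anything: the level is ωB97M-V/def2-TZVP//B3LYP-D3(BJ)/def2-SVP in the gas phase and the energies are given in electronic energy, unless something else is named; a barrier is counted from the reactant at its lowest located minimum. For this reaction the calculation finds a 16.1 kcal/mol barrier in electronic energy above the reactant at its lowest located minimum at ωB97M-V/def2-TZVP//B3LYP-D3(BJ)/def2-SVP in the gas phase.

That figure hangs on its zero. What does the count give when it starts at the end of the path itself? The same saddle point then carries a 12.7 kcal/mol barrier in electronic energy above the minimum at the reactant end of the path at ωB97M-V/def2-TZVP//B3LYP-D3(BJ)/def2-SVP in the gas phase.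

Next comes the method. What happens when the structures stay untouched and only the energies are evaluated anew? With the saddle point and the minima on both sides kept as optimised at B3LYP-D3(BJ)/def2-SVP, the barrier in electronic energy above the reactant at its lowest located minimum in the gas phase comes to 13.0 kcal/mol at B3LYP-D3(BJ)/def2-SVP, 11.4 kcal/mol at B3LYP-D3(BJ)/def2-TZVP, 18.6 kcal/mol at ωB97X-D/def2-SVP and 16.1 kcal/mol at ωB97M-V/def2-TZVP. A sceptic still wants each change on its own, measured from the level that made the geometries. For the basis set alone, set against B3LYP-D3(BJ)/def2-SVP, B3LYP-D3(BJ)/def2-TZVP//B3LYP-D3(BJ)/def2-SVP lowers the barrier, counted from the reactant at its lowest located minimum, by 1.6 kcal/mol, both in electronic energy in the gas phase. For the functional alone, set against B3LYP-D3(BJ)/def2-SVP, ωB97X-D/def2-SVP//B3LYP-D3(BJ)/def2-SVP raises the barrier, counted from the reactant at its lowest located minimum, by 5.7 kcal/mol, both in electronic energy in the gas phase.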